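The bonds to be made and broken are read off the labelled reaction, `[CH3:6][OH:8].C/[CH:9]=[N:7]/C>>[CH2:6]=[O:8].C[CH2:9][NH:7]C`: H6-C9 and H8-N7 form, H6-C6 and O8-H8 break. The step drawn here, read from left to right, is an uncatalysed transfer of two hydrogens from an alcohol to an imine. The alcohol is methanol, `[CH3:6][OH:8]`. Its carbon C6 carries three hydrogens, one of which is H6, and its oxygen O8 has two neighbours, C6 and H8. The two hydrogens that leave therefore stand on adjacent atoms, one on carbon and one on oxygen, with the bond C6-O8 between them. The imine is `C/[CH:9]=[N:7]/C`, the imine of acetaldehyde and methylamine. Its carbon C9 carries a methyl group and one hydrogen, and its nitrogen N7 carries a methyl group and no hydrogen. C9 and N7 are joined by a double bond, the one multiple bond in either reactant. Neither reactant has a ring or a formal charge. H6 passes from carbon C6 to carbon C9, and H8 passes from oxygen O8 to nitrogen N7. Two further bonds change their order in the same step, C6-O8 and C9-N7. Two molecules enter and two leave. One product is formaldehyde, `[CH2:6]=[O:8]`: C6-O8 rises to a double bond, and C6 now bears two hydrogens. The other is the secondary amine `C[CH2:9][NH:7]C`: C9-N7 drops to a single bond, C9 now bears a methyl group and two hydrogens, and N7 now bears a methyl group and the former H8. The methyl groups on C9 and N7 keep all their bonds as drawn.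

Electronic energies in the gas phase, barriers from the separated molecules; both levels on geometries from B3LYP-D3(BJ)/def2-SVP. Between M06-2X/def2-TZVP and ωB97M-V/def2-TZVP this step's barrier moves by +0.2 kcal/mol: from 30.1 kcal/mol to 30.3 kcal/mol. Over 31 steps of the class, computed alike, that change has a median of -0.2 kcal/mol; its middle eight tenths run from -0.7 kcal/mol to +0.4 kcal/mol: this step lies inside that span. A small median move, -0.2 kcal/mol: on a next step of this class computed alike allow for 0.6 kcal/mol around the barrier at M06-2X/def2-TZVP with the median added: so near the sum came to the barrier at ωB97M-V/def2-TZVP in eight of ten or more of these steps. For this step too the sum came within the allowance: 29.9 kcal/mol, 0.4 kcal/mol from its barrier at ωB97M-V/def2-TZVP.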